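Which bonds have to be made and broken in `CCC[C@@:2]12C(OC)=[CH:10][C@@H:4]([N:7]=[N:9]1)[N:1]=[N:8]2>>CCC[c:2]1c(OC)[cH:10][cH:4][n:7][n:9]1.[N:1]#[N:8]`, and what does the step come to?

C2-N8 and N1-C4 are the two bonds that have to break. The step drawn here, read from left to right, is a retro-Diels-Alder loss of dinitrogen from the bicyclic adduct of an azine and an alkyne. The reactant `CCC[C@:2]12[N:9]=[N:7][C@H:4]([CH:10]=C1OC)[N:1]=[N:8]2` is one bicyclic molecule with its bridgeheads at C2 and C4, joined by three bridges of two atoms each: N9 and N7, N8 and N1, and C10 with the carbon that bears the methoxy group. Every pair of atoms bonded on the product side is already bonded in the reactant, and no bond forms between atoms that were apart. With C2-N8 and N1-C4 gone, the bridge of N8 and N1 leaves as dinitrogen `[N:1]#[N:8]`, a molecule of its own, and N8-N1 rises from a double to a triple bond. The other product is `CCC[c:2]1[n:9][n:7][cH:4][cH:10]c1OC`, a pyridazine whose six-membered ring holds C2, N9, N7, C4, C10 and the methoxy-bearing carbon. In this ring C2-N9, C4-N7 and C4-C10 gain double-bond character, while N7-N9 drops from a drawn double bond to a ring bond of the pyridazine. C2 and C4 are drawn as stereocentres in the reactant, and neither is one in the product. At the ring's substituted positions, C2 carries the propyl group, C4 a hydrogen, and the carbon between C2 and C10 the methoxy group.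

The level is B3LYP-D3(BJ)/def2-SVP in the gas phase, for geometries and harmonic frequencies too; in this class one molecule becomes two; both reaction energies are taken between the separate, relaxed molecules of the two sides, the reactant side's energy being taken off the product side's; ideal gases, 1 atm for each species, 298.15 K: so the free energies are defined; the entropy term is the step's change of entropy times minus the temperature, and entropy that is lost gives that term a plus sign. The correction of this step is -13.1 kcal/mol: its reaction energy is -61.9 kcal/mol in electronic energy and -75.0 kcal/mol in free energy. The entropy term alone comes to -12.3 kcal/mol: two molecules move and turn freely where one did, and what was vibration is now free motion; the rest of the correction, -0.8 kcal/mol, is zero-point energy and thermal enthalpy. Whatever the class, over 8,900 computed steps in which one molecule becomes two, the largest with 27 non-hydrogen atoms, -15.2 kcal/mol is the median correction, and from -17.1 kcal/mol to -13.4 kcal/mol lie four in five; without a class to go by, the rule by the count of molecules gives the estimate: the electronic reaction energy less 15.2 kcal/mol, with a margin of 1.9 kcal/mol. That margin comes from the steps counted, most of which lose a small molecule, and does not hold for every class: many steps that split a molecule take off about 18 kcal/mol. The 54 steps counted for this class have their median correction at -13.4 kcal/mol, and four in five of the corrections lie between -14.3 kcal/mol and -13.1 kcal/mol; this step's own correction lies at the upper end of that range. The class's own rule puts the reaction energy in free energy of a further step of the class at its electronic reaction energy less 13.4 kcal/mol, margin 0.9 kcal/mol, that range's farthest reach from its median, which covers at least four in five of the counted steps; such a margin covers the correction alone and says nothing of how accurate either reaction energy is. Worked on this step, the rule by the count of molecules gives -77.1 kcal/mol; the calculation has -75.0 kcal/mol; the two lie 2.1 kcal/mol apart, outside the count's margin of 1.9 kcal/mol. Worked with the class's median, -61.9 kcal/mol less 13.4 kcal/mol comes to -75.3 kcal/mol, which lies 0.3 kcal/mol from the computed -75.0 kcal/mol, inside the class's margin of 0.9 kcal/mol; on this step the class's rule is the closer of the two.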